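The reaction as drawn is `O=C(NC1CN(c2nc(ccc2)F)C1)c1cc2c(c(C)n[n:8]c2cc1)C.C[CH2:9][Br:3]>>c1c(cc2c([n+:8](nc(c2C)C)[CH2:9]C)c1)C(=O)NC1CN(c2cccc(F)n2)C1.[Br-:3]`. N8 stands in the ring between a second ring nitrogen and a ring-fusion carbon, and it carries no substituent in the substrate. C9 in the bromoethane bears a methyl group and Br3. Between reactants and products, the new bond N8-C9 forms and C9-Br3 breaks; in the product N8 has a formal positive charge and Br3 is a bromide ion. As drawn, the step is a displacement of halide from an alkyl halide by a pyridine-type ring nitrogen.

What has to be known before anyone quotes a barrier for this step? How high is the saddle point, in which kind of energy, and above what? Each of these must be settled before a number carries meaning. Here the scale is gas-phase electronic energy, from the separated molecules, if nothing else is said. The coordinates and energies were obtained with OrbMol v2 (a neural network potential). In these terms the step has a barrier that comes to 26.6 kcal/mol above the isolated molecules, in electronic energy. The barrier belongs to a single starting conformer.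

That number holds no vibrations. What do they contribute? Low modes after Grimme means that each vibration's entropy lies between that of a harmonic oscillator and that of a free rotor, the softer the vibration the closer to the rotor, while zero-point energy and enthalpy stay harmonic. In free energy (low modes treated after Grimme, 1 atm and 298 K), the barrier counted from the separate molecules is 13.8 kcal/mol above its value in electronic energy. In free energy the step then has a barrier that comes to 40.4 kcal/mol above the isolated molecules, in free energy.

Above what is the climb measured: the two partners apart, or the two partners in contact? The second choice gives the step a barrier that comes to 30.6 kcal/mol above the complex of both partners, in electronic energy. The electronic barrier is 4.0 kcal/mol higher from the two partners' complex than from the separated molecules. In free energy the same saddle point has a barrier that comes to 32.8 kcal/mol above the partners' complex, in free energy. The potential was fitted to ωB97M-V/def2-TZVPD.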